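Start with what sits on the reacting atoms. In `CC(=O)[N-:8][N+:7](C)=[CH2:4]` the methylene carbon C4 is doubly bonded to N7, which carries a methyl group and the formal positive charge. Its neighbour N8 carries the formal negative charge and an acetyl group. In `CC(=O)O[CH:2]=[CH2:1]` the alkene carbon C2 bears the acetoxy group, and C1 is a plain methylene end. The bond C4-C2 forms and the bond N8-C1 forms, which gives `CC(=O)O[C@H:2]1[CH2:4][N:7](C)[N:8](C(C)=O)[CH2:1]1`. As drawn, C4-N7 drops to a single bond, and C2-C1 drops to a single bond. The product is a five-membered ring with two neighbouring nitrogen atoms. The calculated approach is the endo one.

How high would one put the climb from the drawings alone? The forecaster reasoned that the acetyl group on N8 spreads the nitrogen lone pair into its carbonyl group. It reasoned that this steadies the starting dipole, so that bending it toward the saddle point should cost extra energy. The forecaster judged the vinyl ester to be a partner of only mild polarity. For the energy of reaction, the forecaster argued that two pi bonds traded for two sigma bonds should release a lot of energy. It thought that the loss of the acyl stabilisation should take some of that release away. The two substituents on the nitrogen-nitrogen single bond were expected to repel each other and take away some further part.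

Now the numbers, and a convention for them: the level is ωB97M-V/def2-TZVP//B3LYP-D3(BJ)/def2-SVP in the gas phase and the energies are given in electronic energy, unless something else is named; a barrier is counted from the separated molecules. For the endo saddle point the calculation finds a barrier in electronic energy above the separated molecules at ωB97M-V/def2-TZVP//B3LYP-D3(BJ)/def2-SVP in the gas phase that comes to 10.6 kcal/mol. On the height of the climb, the blind forecast of 17.5 kcal/mol for the barrier in electronic energy above the separated molecules at ωB97M-V/def2-TZVP//B3LYP-D3(BJ)/def2-SVP in the gas phase lies 6.9 kcal/mol over the calculated value. The ring closure itself comes with a reaction energy in electronic energy between the separate, relaxed molecules of the two sides at ωB97M-V/def2-TZVP//B3LYP-D3(BJ)/def2-SVP in the gas phase that comes to -50.6 kcal/mol. The blind forecast of -34.0 kcal/mol for the reaction energy in electronic energy between the separate, relaxed molecules of the two sides at ωB97M-V/def2-TZVP//B3LYP-D3(BJ)/def2-SVP in the gas phase lies 16.6 kcal/mol over the calculated value.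

The same saddle point can be quoted in other kinds of energy. As a start, going from electronic energy to electronic energy with zero-point energy at B3LYP-D3(BJ)/def2-SVP in the gas phase raises the barrier, counted from the separated molecules, by 1.4 kcal/mol. The enthalpy of activation is the heat content of the saddle point minus that of the starting molecules, thermal terms included. Here going from electronic energy to enthalpy at B3LYP-D3(BJ)/def2-SVP in the gas phase moves the barrier, counted from the separated molecules, by 0.8 kcal/mol, which counts as about the same. The free energy is another matter: going from electronic energy to free energy (harmonic, 1 atm) at B3LYP-D3(BJ)/def2-SVP in the gas phase raises the barrier, counted from the separated molecules, by 14.6 kcal/mol. With the other treatment of the soft vibrations, going from electronic energy to free energy (low modes after Grimme, 1 atm) at B3LYP-D3(BJ)/def2-SVP in the gas phase raises the barrier, counted from the separated molecules, by 15.3 kcal/mol. A change of standard state leaves a barrier in free energy (low modes after Grimme, 1 M) above the separated molecules at ωB97M-V/def2-TZVP//B3LYP-D3(BJ)/def2-SVP in the gas phase that comes to 24.1 kcal/mol.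

Last comes the method, with the geometries kept as they are: on the geometries optimised at B3LYP-D3(BJ)/def2-SVP, the saddle point's and those of the minima on both sides, the barrier in electronic energy above the separated molecules in the gas phase comes to 6.1 kcal/mol at B3LYP-D3(BJ)/def2-SVP, 5.5 kcal/mol at B3LYP-D3(BJ)/6-31G(d), 10.1 kcal/mol at B3LYP-D3(BJ)/def2-TZVP, 9.2 kcal/mol at M06-2X/6-311+G(d,p) and 10.6 kcal/mol at ωB97M-V/def2-TZVP. Against the geometry's own method, in electronic energy in the gas phase, the change from B3LYP-D3(BJ)/def2-SVP to B3LYP-D3(BJ)/6-31G(d)//B3LYP-D3(BJ)/def2-SVP moves the barrier, counted from the separated molecules, by 0.6 kcal/mol, which counts as about the same. With the triple-zeta basis, in electronic energy in the gas phase, the change from B3LYP-D3(BJ)/def2-SVP to B3LYP-D3(BJ)/def2-TZVP//B3LYP-D3(BJ)/def2-SVP raises the barrier, counted from the separated molecules, by 4.0 kcal/mol. For the remaining functional, in electronic energy in the gas phase, the change from B3LYP-D3(BJ)/def2-SVP to M06-2X/6-311+G(d,p)//B3LYP-D3(BJ)/def2-SVP raises the barrier, counted from the separated molecules, by 3.1 kcal/mol.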